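The bonds at stake in `COC[S-:5].CC(C)C[S:4][S:8]C>>COC[S:5][S:4]CC(C)C.C[S-:8]` are these: S5-S4 forms and S4-S8 breaks. As drawn, from left to right, this step is a thiol-disulfide exchange, in which a thiolate attacks one sulfur of a disulfide and the other sulfur leaves as a thiolate. This calculation treats one thiolate anion and one disulfide in a continuum model of the solvent, with no explicit solvent molecule and with no thiol or added base.

Look at what stands on each sulfur. S5 carries the negative charge as drawn and sits on a methylene that also bears a methoxy group. S4 carries a branched four-carbon chain, S8 carries a methyl group, and those two sulfurs are joined to each other in the disulfide on the left. On the right the charge stands on S8, and S5 and S4 are the linked pair. The same atoms appear on both sides, and one sulfur partner has been swapped for another.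

So the practical questions are these. How high is the pass between the two ends? How much of that height depends on which kind of energy a person quotes? How much depends on the method used to score the same geometries, and how much on the surrounding medium? And where does the path end up?

A number needs its terms stated before anyone can use it. Here the level is ωB97M-V/def2-TZVP//B3LYP-D3(BJ)/ma-def2-SVP (with p functions on hydrogen) in a conductor-like polarizable continuum model of water, energies are told in electronic energy and a barrier is measured from the separated molecules, save where something else is named; the geometries were optimised in that medium too. On those terms the step carries a barrier of 9.8 kcal/mol in electronic energy above the separated molecules at ωB97M-V/def2-TZVP//B3LYP-D3(BJ)/ma-def2-SVP (with p functions on hydrogen) in a conductor-like polarizable continuum model of water.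

Now go through the kinds of energy one at a time, the way one reads down a bill. With zero-point energy counted in, the saddle point sits at a barrier of 9.9 kcal/mol in electronic energy with zero-point energy above the separated molecules at ωB97M-V/def2-TZVP//B3LYP-D3(BJ)/ma-def2-SVP (with p functions on hydrogen) in a conductor-like polarizable continuum model of water. The enthalpy of activation is the heat taken up in going from the separated molecules to the saddle point at constant pressure. The step has a barrier of 10.2 kcal/mol in enthalpy above the separated molecules at ωB97M-V/def2-TZVP//B3LYP-D3(BJ)/ma-def2-SVP (with p functions on hydrogen) in a conductor-like polarizable continuum model of water. Free energy is the next entry, and the calculation arrives at a barrier of 20.4 kcal/mol in free energy (harmonic, 1 atm) above the separated molecules at ωB97M-V/def2-TZVP//B3LYP-D3(BJ)/ma-def2-SVP (with p functions on hydrogen) in a conductor-like polarizable continuum model of water. The low modes can be handled another way, which brings a barrier of 22.3 kcal/mol in free energy (low modes after Grimme, 1 atm) above the separated molecules at ωB97M-V/def2-TZVP//B3LYP-D3(BJ)/ma-def2-SVP (with p functions on hydrogen) in a conductor-like polarizable continuum model of water. The standard state is the last choice among the kinds. On the other standard state, the harmonic treatment gives a barrier of 18.5 kcal/mol in free energy (harmonic, 1 M) above the separated molecules at ωB97M-V/def2-TZVP//B3LYP-D3(BJ)/ma-def2-SVP (with p functions on hydrogen) in a conductor-like polarizable continuum model of water. The low-mode treatment, on that same standard state, gives a barrier of 20.4 kcal/mol in free energy (low modes after Grimme, 1 M) above the separated molecules at ωB97M-V/def2-TZVP//B3LYP-D3(BJ)/ma-def2-SVP (with p functions on hydrogen) in a conductor-like polarizable continuum model of water.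

Next the method changes while every atom stays where it was put. With the saddle point and the minima on both sides kept as optimised at B3LYP-D3(BJ)/ma-def2-SVP (with p functions on hydrogen), the barrier in electronic energy above the separated molecules in a conductor-like polarizable continuum model of water comes to 2.2 kcal/mol at B3LYP-D3(BJ)/ma-def2-SVP (with p functions on hydrogen), 8.6 kcal/mol at M06-2X/def2-TZVP, 5.1 kcal/mol at PBE0-D3(BJ)/def2-TZVP, 12.4 kcal/mol at ωB97X-D/def2-TZVP and 9.8 kcal/mol at ωB97M-V/def2-TZVP.

What do the surroundings do to the height? The barrier, counted from the separated molecules, rises by 16.7 kcal/mol on the way from the gas phase into a conductor-like polarizable continuum model of dichloromethane, at B3LYP-D3(BJ)/ma-def2-SVP (with p functions on hydrogen), both on the geometries optimised in a conductor-like polarizable continuum model of water, in electronic energy. Swapping the continuum, the barrier, counted from the separated molecules, rises by 18.3 kcal/mol on the way from the gas phase into a conductor-like polarizable continuum model of acetonitrile, at B3LYP-D3(BJ)/ma-def2-SVP (with p functions on hydrogen), both on the geometries optimised in a conductor-like polarizable continuum model of water, in electronic energy. Swapping it once more, the barrier, counted from the separated molecules, rises by 18.6 kcal/mol on the way from the gas phase into a conductor-like polarizable continuum model of water, at B3LYP-D3(BJ)/ma-def2-SVP (with p functions on hydrogen), both on the geometries optimised in a conductor-like polarizable continuum model of water, in electronic energy.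

That leaves the end of the path. The path shows a reaction energy of 2.5 kcal/mol in electronic energy between the minima at the two ends of the path at B3LYP-D3(BJ)/ma-def2-SVP (with p functions on hydrogen) in a conductor-like polarizable continuum model of water. The path also shows a reaction energy of 3.7 kcal/mol in electronic energy between the minima at the two ends of the path at ωB97M-V/def2-TZVP//B3LYP-D3(BJ)/ma-def2-SVP (with p functions on hydrogen) in a conductor-like polarizable continuum model of water.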